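Start at the reactant end of the path, with two molecules in hand: the carbonyl oxide `C1C[C:1](=[O+:9][O-:2])C1` and the alcohol `Fc1c(F)c(F)c(C[OH:5])c(F)c1F`. The first is built on a four-membered carbon ring. Its ring carbon C1 is double-bonded to O9, and O9 is joined to O2, with the formal plus charge on O9 and the formal minus charge on O2. The second has a benzene ring carrying five fluorines and a methylene group, and that methylene group carries O5, with H5 on O5. Written out with both sides, the change is `C1C[C:1](=[O+:9][O-:2])C1.Fc1c(F)c(F)c(C[OH:5])c(F)c1F>>Fc1c(F)c(F)c(C[O:5][C:1]2([O:9][OH:2])CCC2)c(F)c1F`.

As drawn, from left to right, this step is an addition of the O-H bond of a single water or alcohol molecule across a carbonyl oxide, computed in the gas phase.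

Read the two sides against each other and the bookkeeping is plain. H5 leaves O5 and ends up on O2, so O5-H5 breaks and O2-H5 forms. O5 goes onto C1, so C1-O5 forms. C1-O9 drops to a single bond. C1 ends up carrying both O5 and O9, and O9 stays joined to O2, which now carries the former H5. Two things stay open for a practical reader: where the top of the climb lies, and how the bonds move against each other.

For what comes next, unless something else is named, an energy here is an electronic energy at B3LYP-D3(BJ)/def2-SVP in the gas phase and a barrier is counted from the complex of the two partners. And for the bonds, the bond orders are of Wiberg's kind, in the IAO basis.

Look at the distance from C1 to O5 and at H5 with its two oxygens, O2 and O5: at 25% of the stretch of the path in which the bonds change, the electronic energy at B3LYP-D3(BJ)/def2-SVP in the gas phase is 10.5 kcal/mol above the complex of the two partners, with C1-O5 at 2.11 Å (bond order 0.23), O2-H5 at 1.47 Å (0.26), O5-H5 at 1.06 Å (0.62).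

Where does the transition state lie? The transition state comes at 32% of the stretch of the path in which the bonds change. How far have the bonds come there? Judged by how far the bond changes have come at the transition state, 29% on average (under 40% early, over 60% late), the transition state is early; the per cent of the stretch says where it lies on the way, which is another measure. How high is it? The calculation gives a barrier of 10.7 kcal/mol at B3LYP-D3(BJ)/def2-SVP in the gas phase, in electronic energy, above the complex of the two partners. A second method gives a barrier of 9.6 kcal/mol at ωB97M-V/def2-TZVP//B3LYP-D3(BJ)/def2-SVP in the gas phase, in electronic energy, above the complex of the two partners.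

Do O2-H5 and O5-H5 change together or one after the other? Along the path O2-H5 and O5-H5 change together. As places on the path, O2-H5 is half changed at 38% of the stretch of the path in which the bonds change, and O5-H5 is half changed at 39% of that stretch. For the new bond to O5, C1-O5 is half changed at 43% of that stretch.

Then look again at C1-O5, O2-H5 and O5-H5: at 49% of the stretch of the path in which the bonds change, the electronic energy at B3LYP-D3(BJ)/def2-SVP in the gas phase is 3.8 kcal/mol above the complex of the two partners, with C1-O5 at 1.93 Å (bond order 0.54), O2-H5 at 1.03 Å (0.66), O5-H5 at 1.48 Å (0.22).

The path goes on beyond the point at 49% of that stretch: the energy there is still 31.7 kcal/mol above the minimum at the product end of the path. The step comes out with a -27.9 kcal/mol reaction energy at B3LYP-D3(BJ)/def2-SVP in the gas phase, in electronic energy, between the minima at the two ends of the path.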